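On seeing `c1([C@@H](O)[C@@H](O)[C@H](CO)O)nc(-c2occc2)c[n:1]c1.C=C[CH2:8][Br:7]>>c1coc(c1)-c1c[n+:1]([CH2:8]C=C)cc(n1)[C@H]([C@@H](O)[C@@H](O)CO)O.[Br-:7]`, the forecaster thought that two neutral molecules would become an ion pair at the saddle point. The step is a displacement of halide from an alkyl halide by a pyridine-type nitrogen. N1 would come in from the back of C8 and push out bromide. The forecaster reasoned that nothing around the molecules would shelter the developing charges, so the separation should be costly. It reasoned that joining two species should add a further free energy penalty.

The forecaster judged the ring nitrogen a poor nucleophile because the second ring nitrogen should withdraw electron density. The furan ring should donate only weakly across the ring. The forecaster thought the hydroxyl-bearing chain would withdraw mildly. The forecaster expected open access to N1 with only hydrogens beside it.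

Two things should help. The vinyl group next to C8 would overlap with the bonds changing at that carbon, and bromide was expected to be a decent leaving group. A hydroxyl group on the flexible chain might curl round to the departing bromide and offset part of the cost of separating charge. The forecaster judged that the relief from such a contact would be partial. The forecaster concluded with a figure for the barrier.

Charge separation should be resisted. The forecaster reasoned that the transition state would need C8-Br7 to stretch in order to gain bonding to the weak nucleophile. The forecaster pictured a tight geometry and guessed a length for each of the two bonds.

Now for the calculation. The geometries and energies are those of the neural network potential OrbMol v2. Gas-phase free energy (1 atm, 298 K, Grimme's treatment of low modes) is meant, measured from the isolated molecules, unless noted. GFN2-xTB supplied the Wiberg bond orders and the charges.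

For this step the calculation reports a barrier that comes to 42.3 kcal/mol. The blind forecast of 30.0 kcal/mol for the barrier ended up 12.3 kcal/mol too low. The path was followed from a single starting conformer.

The new bond is the next thing to look at. The product side shows N1-C8 of length 1.50 Å at the path's end, and the computed saddle point has N1-C8 of length 1.89 Å at the saddle. The guess of 2.00 Å for N1-C8 lay 0.11 Å too long. The same structure carries a bond order of 0.44 for N1-C8.

Now the bond to bromine. The saddle point carries a bond order of 0.34 for C8-Br7, and its geometry shows N1-C8-Br7 at 164° at the saddle. The reactant side has C8-Br7 of length 1.97 Å at the reactant end, and the saddle point has C8-Br7 of length 2.62 Å in the transition structure. The guess of 2.45 Å for C8-Br7 ended up 0.17 Å too short. The potential approximates ωB97M-V in def2-TZVPD.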